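Read the drawing first: `c1sc2nc(c(-c3ccc(OC)cc3)n2c1C(O)=O)C[N:6]1CCCCC1.C[CH2:7][Br:9]>>c1(c(nc2scc(n21)C(=O)O)C[N+:6]1(CCCCC1)[CH2:7]C)-c1ccc(cc1)OC.[Br-:9]`. N6 carries three carbon neighbours: two in its saturated ring and one methylene carbon that ties it to the fused ring system. That saturated ring has six members. The carboxylic acid and the methoxy-bearing benzene ring stand on the fused rings, and none of their bonds changes. C7 in the bromoethane carries a methyl group, two hydrogens and Br9. Between the two sides of the drawing, N6-C7 forms and C7-Br9 breaks. In the product N6 bears four carbons and a formal positive charge, and Br9 is bromide.

The step is an SN2 attack on an alkyl halide by a tertiary amine.

How high is the barrier of this step? What happens to that figure when we move from bare electronic energy to free energy? From where is the barrier counted: the two molecules apart, or the minimum that the two partners form together?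

For the numbers, the zero is the separate molecules, with gas-phase electronic energy, save where noted. Both energies and geometries were computed with OrbMol v2, a neural network potential. The calculation puts on this step a barrier that comes to 22.4 kcal/mol above the isolated molecules, in electronic energy. The path started from a single initial conformer.

Now the kind of energy. Grimme's treatment of low modes gives each vibration an entropy between that of a harmonic oscillator and that of a free rotor, nearer the rotor the softer the vibration, while zero-point energy and enthalpy stay harmonic. With that treatment in place, in free energy (1 atm, 298 K, low modes after Grimme), the barrier counted from the separated molecules lies 13.9 kcal/mol higher than in electronic energy. The step then stands at a barrier that comes to 36.3 kcal/mol above the isolated molecules, in free energy.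

Next, the zero of the count. From the partners' complex the electronic barrier is 7.7 kcal/mol higher than from the separated molecules. The same saddle point carries a barrier that comes to 30.1 kcal/mol above the two partners' complex, in electronic energy. Its free-energy counterpart is a barrier that comes to 30.6 kcal/mol above the two partners' complex, in free energy. The potential was trained to match ωB97M-V in def2-TZVPD.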